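`CC(=O)[N-:8]/[N+:2](C)=[N:3]/C(F)F.Br[C:1]#[CH:5]`

Student: Which bonds change in this step, and how is its reaction energy to be read?

Tutor: The ring in which the bonds change holds five atoms, N8, N2, N3, C5 and C1, and the reaction as drawn is `CC(=O)[N-:8]/[N+:2](C)=[N:3]/C(F)F.Br[C:1]#[CH:5]>>CC(=O)[N:8]1[N:2](C)[N:3](C(F)F)[CH:5]=[C:1]1Br`. As drawn, from left to right, this step is a 1,3-dipolar cycloaddition of an azimine to an alkyne. On the left stand two molecules. The open chain `CC(=O)[N-:8]/[N+:2](C)=[N:3]/C(F)F` runs N8, N2, N3, with a formal negative charge on N8 and a formal positive charge on N2; N8 carries an acetyl group, N2 a methyl group and N3 a difluoromethyl group. The partner `[CH:5]#[C:1]Br` is bromoethyne, whose triple bond joins C1, which carries the bromine, to C5, which carries the hydrogen. On the right stands one molecule, `CC(=O)[N:8]1[C:1](Br)=[CH:5][N:3](C(F)F)[N:2]1C`, a closed ring with no formal charge drawn on any atom. Two bonds are new there: N3-C5 forms between the difluoromethyl-bearing nitrogen and the hydrogen-bearing alkyne carbon, and N8-C1 forms between the acetyl-bearing nitrogen and the bromine-bearing carbon. No bond is gone as drawn. The N3-N2 bond drops to a single bond, and C5-C1 drops to a double bond.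

Both reaction energies are taken between the separate, relaxed molecules of the two sides, the reactant side's energy being taken off the product side's; throughout this class two molecules become one; a single level serves throughout, B3LYP-D3(BJ)/def2-SVP in the gas phase, for geometries and harmonic frequencies too; each species counts as an ideal gas at 1 atm, 298.15 K. This step's reaction energy is -71.1 kcal/mol in electronic energy and -54.9 kcal/mol in free energy: a correction of +16.2 kcal/mol. The entropy term alone comes to +13.7 kcal/mol: the product is one molecule where two moved and turned freely, and that motion is now vibration; the rest of the correction, +2.5 kcal/mol, is zero-point energy and thermal enthalpy. Taking every class together, over 22,021 computed steps in which two molecules become one, none larger than 28 non-hydrogen atoms, the median of the corrections is +18.1 kcal/mol and four in five fall between +16.1 kcal/mol and +19.7 kcal/mol; for a step whose class is not counted, that gives: electronic reaction energy plus 18.1 kcal/mol, margin 2.0 kcal/mol. The margin is too narrow for some kinds of joining, though, whose correction is only about 15 kcal/mol. Within the class, over 413 counted steps, the correction has its median at +17.3 kcal/mol; +15.5 kcal/mol to +18.9 kcal/mol holds four of five; this step's own correction lies inside that range. The finer rule puts the reaction energy in free energy of a further step of the class at its electronic reaction energy plus 17.3 kcal/mol, margin 1.8 kcal/mol, that range's farthest reach from its median; the margins told here describe the correction's spread, not the reaction energy's accuracy. On this step the coarser rule gives -53.0 kcal/mol against -54.9 kcal/mol computed: 1.9 kcal/mol apart, inside the coarser rule's margin of 2.0 kcal/mol. The class's rule yields -71.1 kcal/mol plus 17.3 kcal/mol, that is -53.8 kcal/mol, and leaves 1.1 kcal/mol to the computed -54.9 kcal/mol: inside the class's margin of 1.8 kcal/mol; the nearer estimate is the class's.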